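Notes to self on the hydrogen shift in `[CH2:7]=[CH:5]/[CH:8]=[CH:3]\[CH2:2]OC(F)(F)F`. Start from the drawing. C2 is a methylene carbon that carries the oxygen of the trifluoromethoxy group on one side and the diene chain on the other. The chain runs C2, C3, C8, C5, C7, with double bonds drawn at C3-C8 and C5-C7, and C7 is the unsubstituted methylene end. H2 is one of the hydrogens on C2.

The labelled reaction is `FC(F)(F)O[CH2:2]/[CH:3]=[CH:8]\[CH:5]=[CH2:7]>>FC(F)(F)O/[CH:2]=[CH:3]\[CH:8]=[CH:5]/[CH3:7]`. Reading across it: H2-C2 breaks and H2-C7 forms, so the hydrogen travels from one end of the five-carbon chain to the other. The double bonds move along with it. C2-C3 rises to a double bond and C8-C5 rises to a double bond, while C3-C8 drops to a single bond and C5-C7 drops to a single bond. The product `[CH3:7]/[CH:5]=[CH:8]\[CH:3]=[CH:2]/OC(F)(F)F` is again a conjugated diene, now with the oxygen directly on the double-bonded carbon C2 and with C7 as a methyl group.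

The saddle point and the minima on both sides were optimised at B3LYP-D3(BJ)/def2-SVP; the other levels are single points on those geometries. What I want on record: how high is the barrier at the geometry's own level, and what number does each of the other levels attach to the same saddle point? What does the reaction energy come to at each?

Convention for the energies: the level is B3LYP-D3(BJ)/def2-SVP in the gas phase and the energies are given in electronic energy, unless something else is named; a barrier is counted from the reactant at its lowest located minimum.

Barriers, taking the second basis set and then the second functional: the barrier in electronic energy above the reactant at its lowest located minimum in the gas phase, always with the saddle point and the minima on both sides as optimised at B3LYP-D3(BJ)/def2-SVP, comes to 36.2 kcal/mol at B3LYP-D3(BJ)/def2-SVP, 37.9 kcal/mol at B3LYP-D3(BJ)/6-31G(d) and 33.8 kcal/mol at PBE0-D3(BJ)/def2-SVP.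

Reaction energies next. For the geometry's own level the calculation finds a -4.4 kcal/mol reaction energy in electronic energy between the separate, relaxed molecules of the two sides at B3LYP-D3(BJ)/def2-SVP in the gas phase. The single points with the other basis set yield a -3.9 kcal/mol reaction energy in electronic energy between the separate, relaxed molecules of the two sides at B3LYP-D3(BJ)/6-31G(d)//B3LYP-D3(BJ)/def2-SVP in the gas phase. The remaining level comes out with a -5.4 kcal/mol reaction energy in electronic energy between the separate, relaxed molecules of the two sides at PBE0-D3(BJ)/def2-SVP//B3LYP-D3(BJ)/def2-SVP in the gas phase.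

Now the shifts of the barrier against the geometry's own level, same order. In electronic energy in the gas phase, the change from B3LYP-D3(BJ)/def2-SVP to B3LYP-D3(BJ)/6-31G(d)//B3LYP-D3(BJ)/def2-SVP raises the barrier, counted from the reactant at its lowest located minimum, by 1.7 kcal/mol. In electronic energy in the gas phase, the change from B3LYP-D3(BJ)/def2-SVP to PBE0-D3(BJ)/def2-SVP//B3LYP-D3(BJ)/def2-SVP lowers the barrier, counted from the reactant at its lowest located minimum, by 2.4 kcal/mol.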